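`C[N@+:3](c1ccc([N+](=O)[O-])cc1)([CH2:7][C:4]#[CH:8])[O-:2]`

Take the two bonds to be made and broken, C8-O2 and C7-N3, and read them in the reaction as drawn: `C[N@+:3](c1ccc([N+](=O)[O-])cc1)([CH2:7][C:4]#[CH:8])[O-:2]>>C[N:3](c1ccc([N+](=O)[O-])cc1)[O:2][CH:8]=[C:4]=[CH2:7]`. The step drawn here, read from left to right, is a [2,3] shift of propargylamine N-oxides to O-allenyl hydroxylamines. Which one is made, and which one is broken? C8-O2 is the new bond, and C7-N3 breaks. What do you see in the reactant, atom by atom? N3 stands at its centre, with a formal positive charge and four groups: a methyl group, a phenyl ring with a nitro group para to N3, the oxygen O2 with a formal negative charge, and the methylene carbon C7. C7 is joined to C4, and C4 is joined by a triple bond to C8, a terminal carbon bearing one hydrogen. Count from O2 and you have a chain of five atoms: O2, N3, C7, C4, C8. Now turn to the product. N3 carries no formal charge there and holds three groups, one of them O2. O2 is neutral as well, and it links N3 to C8. And the carbon chain? C4-C7 rises to a double bond, and C8-C4, a triple bond in the reactant, is a double bond in the product. You now have an allene with C4 at its centre, O2 on the end carbon C8, and two hydrogens on the other end carbon, C7.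

Nothing was optimised in a solvent model: the gas-phase geometries are kept, and the energy in such a model is computed on them as they are; one level serves throughout, B3LYP-D3(BJ)/def2-SVP, and the energies are electronic; barriers are heights above the reactant at its lowest located minimum. This step has a barrier of 13.2 kcal/mol in a conductor-like polarizable continuum model of acetonitrile and one of 12.6 kcal/mol in the SMD (solvation model based on density) continuum model of acetonitrile, a shift of -0.6 kcal/mol with the change of model. With 36 steps of this class counted, the shifts centre on a median of -1.1 kcal/mol, with eight of ten inside -1.7 kcal/mol to -0.8 kcal/mol; this step belongs to those counted and lies above that span. As for a further step of this class, the barrier in the SMD model of acetonitrile is estimated as the one in the conductor-like model of acetonitrile less 1.1 kcal/mol, in most cases within 0.6 kcal/mol, the span's greatest distance from the median; the margin is as wide as the shift scatters in the class and says nothing of a model's accuracy; with 0.6 kcal/mol of margin on 1.1 kcal/mol, eight cases of ten share the sign of the shift, while its size runs from -1.7 kcal/mol to -0.8 kcal/mol: which way is settled, how far is not. With this step's own numbers the rule reads 13.2 kcal/mol less 1.1 kcal/mol, or 12.1 kcal/mol, beside 12.6 kcal/mol computed in the SMD model of acetonitrile, and that leaves 0.5 kcal/mol, inside the margin; with nothing taken off the gap would be 0.6 kcal/mol; a step past the span's end nearer the median may still be inside the margin, which goes by the longer side.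

How often such an estimate holds was counted on some computed cases of the class; for further cases it may hold less often.

On the same geometries the more reliable ωB97M-V/def2-TZVP puts this step's gas-phase barrier 9.6 kcal/mol higher than B3LYP-D3(BJ)/def2-SVP does.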